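The groups at the reacting atoms can be read off the reaction as drawn: `O=c1o[cH:4][cH:8][cH:1][cH:5]1.COC(=O)[C:2](F)=[CH2:7]>>COC(=O)[C@@:2]1(F)[C@@H:4]2OC(=O)[C@@H:5]([CH:1]=[CH:8]2)[CH2:7]1`. The step drawn here, read from left to right, is a Diels-Alder reaction of a 2-pyrone with an alkene. In the pyrone, a six-membered ring of five carbons and one oxygen, C4 is bonded to the ring oxygen and C5 to the ring carbonyl carbon, and the chain of C8 and C1 joins C4 to C5. C4 and C5 each carry one hydrogen, and the drawing gives the pyrone its double bonds at C8-C4 and C5-C1. In the alkene, C2 carries a fluorine atom and the ester group, and C7 is a methylene end. The product is one bridged bicyclic lactone. Two bonds form: C5-C7 and C4-C2. C8-C4 drops to a single bond, C5-C1 drops to a single bond, C7-C2 drops to a single bond, and C1-C8 rises to a double bond. No bond is gone outright: each of these three remains as a single bond. C4 and C5 are the bridgeheads of the product, joined by three bridges of two atoms each: the ring oxygen with the carbonyl carbon, C8 with C1, and C2 with C7. The energies are electronic, in the gas phase; reaction energies are differences between the separate, relaxed molecules of the two sides; the two levels differ in how the energy is computed, not in the structures: the geometries are those of B3LYP-D3(BJ)/def2-SVP. The reaction energy of this step is -24.0 kcal/mol at B3LYP-D3(BJ)/def2-SVP, -17.5 kcal/mol at B3LYP-D3(BJ)/def2-TZVP: a shift of +6.5 kcal/mol. Over 317 counted steps of this class, shifts run from +6.2 kcal/mol to +8.4 kcal/mol in eight cases of ten, with a median of +7.0 kcal/mol; among those counted, this step lies inside that span. Given a further step of the class, add 7.0 kcal/mol to the value at B3LYP-D3(BJ)/def2-SVP, and the result estimates that step's reaction energy at B3LYP-D3(BJ)/def2-TZVP, usually to within 1.4 kcal/mol (how far that span reaches from its median); the margin tells how well the one level can stand in for the other in this class, not how accurate either is. Applied to this step, the rule turns -24.0 kcal/mol into -17.0 kcal/mol (plus 7.0 kcal/mol), where B3LYP-D3(BJ)/def2-TZVP gives -17.5 kcal/mol; the two values lie 0.5 kcal/mol apart, inside the margin.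

How often such an estimate holds was counted on some computed cases of the class; for further cases it may hold less often.

On the same geometries the more reliable ωB97M-V/def2-TZVP gives this step a reaction energy of -29.6 kcal/mol.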